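`CCn1nc(Cc2cc[c:1]([I:4])cc2)c2ccccc2c1=O.[Cu:3]<-1(<-[n]2c(-c3[n]1cccc3)cccc2)[N:2]1CCCC1=O>>[Cu:3]<-1(<-[n]2c(-c3[n]1cccc3)cccc2)([c:1]1ccc(cc1)Cc1c2c(c(n(n1)CC)=O)cccc2)([N:2]1CCCC1=O)[I:4]`. We begin at the ethyl group on the ring nitrogen of the phthalazinone, walk round the lactam ring with its fused benzene ring to the carbon bearing the methylene, cross that methylene onto the aryl ring, and arrive at C1, para to the methylene, which carries I4. From I4 the board takes us to the metal, and we mark the atoms that carry the story: C1, I4, Cu3 and N2. The two molecules form one complex at the start. At the start Cu3 holds bipyridine and a deprotonated pyrrolidinone. In the drawing an arrow marks a bond for which the ligand gives both electrons, and both pyridine nitrogens wear that mark on the way to Cu3. At the start the aryl halide lies beside the complex and is not bound to Cu3, so the barrier holds its whole approach. Now we name the event. What happens here is the cleavage of an aryl-halogen bond at a neutral copper complex, an oxidative addition. As the drawing has it, Cu3-C1 and Cu3-I4 form, and C1-I4 breaks. The origin of both geometries and energies is the neural network potential OrbMol v2. The complex was taken as a singlet throughout.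

The forecaster had the structures, the type of step, the method and a remark on the start, and no number. It read the metal as a centre fed by its donors, with the neutral ring nitrogens and above all the anionic N2 pushing density onto Cu3, which made Cu3 a reasonable nucleophile towards C1-I4. Still, it reasoned, the step had to reach a crowded oxidised copper centre and give up the filled-shell comfort of the starting copper, and that loss kept the barrier substantial. It judged the para benzylic substituent almost neutral and the phthalazinone ring too remote to matter, which left C1-I4 without strong activation. It charged extra for the dispersion contact between arene and complex, lost on the way to the saddle point, recalled that the reference level tends to disfavour oxidised copper, and placed the barrier well up. It weighed the strong new bonds to Cu3 against the fairly weak C1-I4 bond given up, and still judged the oxidising product to lie above the start in electronic energy. The forecaster reasoned that such a climbing step pointed to a fairly late saddle point, with the bond from Cu3 to C1 almost formed and C1-I4 well stretched.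

Now we turn to the calculation. What does the climb cost us? OrbMol v2 imitates ωB97M-V/def2-TZVPD; a small network trained at that level on similar steps corrected its electronic energies. Zero-point energy is left out of the electronic energies. Barriers count from the first minimum, in gas-phase electronic energy, unless said otherwise. We find a climb of 22.2 kcal/mol in electronic energy to the saddle point. The start is one located arrangement of the partners, in one conformer, which need not be the lowest. For the barrier in electronic energy the guess stood at 28.0 kcal/mol, 5.8 kcal/mol too high. The same top carries a barrier of 21.4 kcal/mol in free energy (298 K, one atmosphere, low modes treated after Grimme). The thermal terms were taken from the uncorrected potential. The step ends 18.4 kcal/mol above its start in electronic energy, and in free energy at 298 K the end lies at 16.1 kcal/mol against the start. On the end minus the start in electronic energy the forecaster offered 14.0 kcal/mol, which is 4.4 kcal/mol too low. We follow the breaking bond first, then the forming bonds, then the atoms around Cu3. C1-I4 runs from 2.09 Å through 2.43 Å at the transition state to 3.01 Å. For C1-I4 in the transition state the forecast was 2.45 Å, 0.02 Å too long. Cu3-C1 goes from 2.06 Å at the transition state to 1.91 Å after the step. The guess for Cu3-C1 in the transition state, 1.99 Å, turned out 0.07 Å too short. Cu3-I4 is 2.53 Å at the saddle point and 2.48 Å after the step. Cu3-N2 is 1.97 Å at the transition state and 1.91 Å after the step. We end on the angles at Cu3: the angle C1-Cu3-I4 goes from 63° at the saddle to 85° after the step, and the angle N2-Cu3-C1 passes from 92° at the saddle to 85° after the step. Copper holds one nitrogen of the chelating ligand only loosely at the end of this step.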